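Notes to self on one change. The ylide `[CH2-:2]/[N+:5](C)=[CH:4]\[C:6](C)=O` is common to both reactions, with the acetyl group on C4 and a bare methylene end at C2. Its partner is a terminal alkene: `[CH2:7]=[CH:9]CC#N` in the cyanomethyl member and `[CH2:7]=[CH:9]C(F)(F)F` in the trifluoromethyl member. Two bonds form, C4-C9 and C2-C7. The product is a pyrrolidine. The varied group stands on C9, an atom that gains a bond, and C7 carries only hydrogens in both alkenes. In the cyanomethyl group the cyano carbon sits one carbon away from C9, while the fluorines of the trifluoromethyl group sit on the carbon attached to C9.

From these structures the forecaster reasoned that the trifluoromethyl group would pull electron density strongly out of the alkene. It expected the cyano group to pull only weakly from its place one carbon off the alkene. The cyanomethyl alkene should behave much like a plain alkyl alkene and should make a poor partner for the ylide. Some repulsion was expected for the trifluoromethyl group in the endo arrangement, but the forecaster judged the electronic effect to outweigh it. The forecaster concluded that the trifluoromethyl member would have the lower barrier, and it guessed a size for the gap.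

The level is ωB97M-V/def2-TZVP//B3LYP-D3(BJ)/def2-SVP in the gas phase and the energies are given in electronic energy, unless something else is named; a barrier is counted from the separated molecules. The blind forecast that the trifluoromethyl member would have the lower barrier holds: the barrier in electronic energy above the separated molecules at ωB97M-V/def2-TZVP//B3LYP-D3(BJ)/def2-SVP in the gas phase for the cyanomethyl member, 3.6 kcal/mol, is higher than that for the trifluoromethyl member, -0.2 kcal/mol. Now the size of the gap. The blind forecast of 2.0 kcal/mol for the gap by which the trifluoromethyl member would lie below the other, both barriers taken in electronic energy above the separated molecules at ωB97M-V/def2-TZVP//B3LYP-D3(BJ)/def2-SVP in the gas phase, came out 1.8 kcal/mol too small, which counts as a hit. Written from the cyanomethyl side, the barrier in electronic energy above the separated molecules at ωB97M-V/def2-TZVP//B3LYP-D3(BJ)/def2-SVP in the gas phase of the cyanomethyl member lies 3.8 kcal/mol above that of the trifluoromethyl member.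

A convention for the two transition states: bond orders are Wiberg bond orders in the IAO basis and charges are IAO charges, at B3LYP-D3(BJ)/def2-SVP. As for position on the path, the transition state is early in both members. The group stands on C9. The bond to ask about now is C4-C9. The two members are about the same in the C4-C9 distance, the charge on C4 and the charge on C2, all at the transition state. The other forming bond is C2-C7, at the bare end of the alkene. C2-C7 at the transition state of the trifluoromethyl member, 2.26 Å, is longer than that bond at the transition state of the cyanomethyl member, 2.17 Å. Inside the trifluoromethyl member, C2-C7 at the transition state of the trifluoromethyl member, 2.26 Å, is shorter than C4-C9, 2.55 Å. Inside the cyanomethyl member, C2-C7 at the transition state of the cyanomethyl member, 2.17 Å, is shorter than C4-C9, 2.55 Å. Back on C9, the atom with the group, the charge on C9 at the transition state of the trifluoromethyl member, -0.22 e, is more negative than that at the transition state of the cyanomethyl member, -0.15 e. At its neighbour the two transition states show C7 with a charge of -0.29 e at the transition state of the trifluoromethyl member and C7 with a charge of -0.31 e at the transition state of the cyanomethyl member.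

Now the end of the step, the pyrrolidines `CC(=O)[C@H]1[C@H](CC#N)CCN1C` and `CC(=O)[C@@H]1[C@@H](C(F)(F)F)CCN1C`: the reaction energy in electronic energy between the separate, relaxed molecules of the two sides at ωB97M-V/def2-TZVP//B3LYP-D3(BJ)/def2-SVP in the gas phase for the trifluoromethyl member, -59.3 kcal/mol, and that for the cyanomethyl member, -59.2 kcal/mol, are about the same. For a second pair of barriers, the barrier in electronic energy above the separated molecules at B3LYP-D3(BJ)/def2-SVP in the gas phase for the cyanomethyl member, -1.2 kcal/mol, is higher than that for the trifluoromethyl member, -5.7 kcal/mol.

Does the barrier go along with the C2-C7 distance at the transition state?

In this pair the lower barrier in electronic energy above the separated molecules at ωB97M-V/def2-TZVP//B3LYP-D3(BJ)/def2-SVP in the gas phase goes with the longer C2-C7 distance at the transition state.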